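Look at what sits on the reacting carbons. In `CO[C:2]([CH:4]=[CH2:8])=[CH2:9]`, C2 carries a methoxy group through its oxygen, C4 next to it carries one hydrogen, and the two ends of the chain, C8 and C9, are bare methylene carbons. In `N#C[C:5]#[C:6]C#N`, the two carbons of the triple bond, C5 and C6, each carry one cyano group and nothing else.

Drawn in full, the step is `CO[C:2]([CH:4]=[CH2:8])=[CH2:9].N#C[C:5]#[C:6]C#N>>CO[C:2]1=[CH:4][CH2:8][C:5](C#N)=[C:6](C#N)[CH2:9]1`. As drawn, from left to right, this step is a Diels-Alder reaction with an alkyne as the dienophile.

The diene is the chain of four carbons C9, C2, C4 and C8, with double bonds C2-C9 and C4-C8 joined by the single bond C4-C2. The methoxy group therefore stands on an inner carbon of the diene, and the methylene end C9 is the one attached directly to that carbon. The other methylene end, C8, is attached to C4.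

Two bonds form, each between a methylene end of the diene and a carbon of the alkyne. C8-C5 is one new bond and C9-C6 is the other. Inside the diene, C2-C9 drops to a single bond, C8-C4 drops to a single bond, and C4-C2 rises to a double bond. The triple bond C5-C6 is drawn as a double bond in the product. The cyano groups and the methoxy group stay on the carbons that carried them.

The product, `CO[C:2]1=[CH:4][CH2:8][C:5](C#N)=[C:6](C#N)[CH2:9]1`, is a ring of six carbons with two double bonds in it, one bearing both cyano groups and the other bearing the methoxy group. C8 and C9 are now the ring's two methylene carbons, and each stands between those double bonds.

Both barriers count from the separated molecules, at B3LYP-D3(BJ)/def2-SVP in the gas phase, with geometries and harmonic frequencies of that level; in this class two molecules meet at the saddle point. The energy that vibrations keep at absolute zero, the zero-point energy, differs between starting point and saddle point: that difference is added. This reaction's barrier: 10.1 kcal/mol in electronic energy, 11.1 kcal/mol with zero-point energy; the correction is +1.0 kcal/mol. Over 78 counted reactions of the class: a median of +1.0 kcal/mol, +0.6 kcal/mol to +1.2 kcal/mol for four in five. For a further reaction of the class: its electronic barrier plus 1.0 kcal/mol, margin 0.4 kcal/mol: enough in at least four of five counted reactions. Here: 11.1 kcal/mol by the sum, 11.1 kcal/mol by the calculation: 0.0 kcal/mol apart, inside the margin.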